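A ring closure from two open partners: the forecaster thought of that on seeing the structures. I write the reaction down before anything else: `CN(C)C(=O)[CH:3]=[N+:4]=[N-:1].NC(=O)[CH:2]=[CH2:8]>>CN(C)C(=O)[C@@H:3]1[N:4]=[N:1][CH2:8][C@@H:2]1C(N)=O`. To fix the names, partner A is `CN(C)C(=O)[CH:3]=[N+:4]=[N-:1]`, which bears N1, C3 and N4, and partner B is `[CH2:8]=[CH:2]C(N)=O`, which bears C2 and C8. C3-C2 forms and N1-C8 forms, and the product is a five-membered ring that carries both amide groups on neighbouring carbons.

Now the forecast, step by step. The forecaster reasoned that nothing has to break outright. It reasoned that the barrier would depend on how the ends of the two partners pair up and on the cost of bending both of them. The forecaster judged C3 to be the nucleophilic end of its partner and N1 the electrophilic end. In the forecaster's view, C8 was the alkene carbon where a nucleophile would add and C2 the other one. The forecaster concluded that joining C3 to C2 would be the mismatched pairing. It expected the barrier to be raised above that of an ordinary case of this kind. On geometry, the forecaster thought that N1 would reach the unsubstituted C8 with ease, so that contact should be the tighter of the two. The contact between the two substituted carbons, C3 and C2, was expected to stay longer. The forecaster pictured both contacts as still beyond ordinary single-bond length. It guessed a central transition state.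

I turn to the calculation, geometry to begin with. The reacting atoms form a ring of five atoms at the saddle point. The optimised saddle point has C3-C2 measuring 2.28 Å at the transition state. The forecast of 2.38 Å for C3-C2 was 0.10 Å too long, which counts as a hit. Next I look at the nitrogen end of the ring, where I find N1-C8 measuring 2.11 Å. For this second contact, the forecast of 2.22 Å for N1-C8 was 0.11 Å too long, which counts as a hit. For scale I note the ring once it is closed, with C3-C2 measuring 1.56 Å at the product end of the path and N1-C8 measuring 1.48 Å.

How far have the bonds come? I need a convention here: the charges are IAO charges and the bond orders are of Wiberg's kind, in the IAO basis, at B3LYP-D3(BJ)/def2-SVP. With that settled, C3-C2 has made 34% of its change in bond order at the transition state, and N1-C8 has made 39% of its change in bond order. I also note that on average the two forming bonds stand at 37% of their change in bond order. As to where the saddle point lies on the path, the blind forecast that the transition state would be central does not hold: the saddle point is early.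

What does each partner pay to reach this geometry? Energies need their convention as well: the level is ωB97M-V/def2-TZVP//B3LYP-D3(BJ)/def2-SVP in the gas phase and the energies are given in electronic energy, unless something else is named; a barrier is counted from the complex of the two partners. In the split of the barrier, the 26.4 kcal/mol of electronic energy to distort partner A, the 7.6 kcal/mol of electronic energy to distort partner B and the electronic interaction energy of -26.9 kcal/mol between them add up to the barrier of 7.1 kcal/mol in electronic energy above the separated molecules at B3LYP-D3(BJ)/def2-SVP in the gas phase. I commit to that and go on to the ends of the path. Across the whole step the computed result is a reaction energy in electronic energy between the minima at the two ends of the path at ωB97M-V/def2-TZVP//B3LYP-D3(BJ)/def2-SVP in the gas phase that comes to -28.0 kcal/mol. One question is left: how high is the climb? The calculation gives a 20.2 kcal/mol barrier in electronic energy above the complex of the two partners at ωB97M-V/def2-TZVP//B3LYP-D3(BJ)/def2-SVP in the gas phase. The blind forecast of 17.0 kcal/mol for the barrier in electronic energy above the complex of the two partners at ωB97M-V/def2-TZVP//B3LYP-D3(BJ)/def2-SVP in the gas phase was 3.2 kcal/mol too low.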